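What sits on the atoms that matter, as drawn? The reaction is `C[C@@H:7]1[CH:3]=[C:5](Oc2ccccc2)[CH2:1][S:4]1(=O)=O>>C/[CH:7]=[CH:3]\[C:5](Oc1ccccc1)=[CH2:1].O=[S:4]=O`. S4 carries two oxygens and closes a five-membered ring through C7 and C1. C7 bears a methyl group, C1 is a plain methylene, and C5, its neighbour, bears the phenoxy group. The ring double bond joins C3 and C5. C7-S4 breaks and C1-S4 breaks, while C7-C3 rises to a double bond, C5-C1 rises to a double bond, and C3-C5 drops to a single bond.

As drawn, from left to right, this step is a cheletropic loss of sulfur dioxide from a 3-sulfolene to a diene.

What should such a step cost? The forecaster pictured both carbon-sulfur bonds cleaving in one concerted motion. The forecaster reasoned that the methyl group on C7 would weaken C7-S4 and lower the barrier somewhat. The forecaster judged that the phenoxy group on C5 would have a small net effect on the reaction energy. The forecaster reasoned that breaking two carbon-sulfur bonds to gain one pi bond would leave the electronic energy uphill. The diene and sulfur dioxide would then lie above the intact ring on the electronic surface.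

Any number needs its terms first. The level is ωB97M-V/def2-TZVP//B3LYP-D3(BJ)/def2-SVP in the gas phase and the energies are given in electronic energy, unless something else is named; a barrier is counted from the reactant at its lowest located minimum.

How high is the saddle point, then? The ring faces a barrier in electronic energy above the reactant at its lowest located minimum at ωB97M-V/def2-TZVP//B3LYP-D3(BJ)/def2-SVP in the gas phase that comes to 35.6 kcal/mol. The blind forecast of 33.0 kcal/mol for the barrier in electronic energy above the reactant at its lowest located minimum at ωB97M-V/def2-TZVP//B3LYP-D3(BJ)/def2-SVP in the gas phase was 2.6 kcal/mol too low.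

Is the bare electronic figure the one to keep? With the zero-point term, the step carries a barrier in electronic energy with zero-point energy above the reactant at its lowest located minimum at ωB97M-V/def2-TZVP//B3LYP-D3(BJ)/def2-SVP in the gas phase that comes to 33.4 kcal/mol. The next quantity is the heat taken up at constant pressure in going from the reactant to the saddle point. For this ring the calculation arrives at a barrier in enthalpy above the reactant at its lowest located minimum at ωB97M-V/def2-TZVP//B3LYP-D3(BJ)/def2-SVP in the gas phase that comes to 33.9 kcal/mol.

What does a free energy say? Treating every mode as harmonic yields a barrier in free energy (harmonic, 1 atm) above the reactant at its lowest located minimum at ωB97M-V/def2-TZVP//B3LYP-D3(BJ)/def2-SVP in the gas phase that comes to 32.8 kcal/mol. Does the handling of the low modes touch that figure? Grimme's treatment yields a barrier in free energy (low modes after Grimme, 1 atm) above the reactant at its lowest located minimum at ωB97M-V/def2-TZVP//B3LYP-D3(BJ)/def2-SVP in the gas phase that comes to 32.8 kcal/mol. And the standard state? The harmonic count then stands at a barrier in free energy (harmonic, 1 M) above the reactant at its lowest located minimum at ωB97M-V/def2-TZVP//B3LYP-D3(BJ)/def2-SVP in the gas phase that comes to 32.8 kcal/mol, and the Grimme count at a barrier in free energy (low modes after Grimme, 1 M) above the reactant at its lowest located minimum at ωB97M-V/def2-TZVP//B3LYP-D3(BJ)/def2-SVP in the gas phase that comes to 32.8 kcal/mol.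

From where is all this counted? A second starting point exists: the minimum from which this path itself sets out. From there the step shows a barrier in electronic energy above the minimum at the reactant end of the path at ωB97M-V/def2-TZVP//B3LYP-D3(BJ)/def2-SVP in the gas phase that comes to 35.6 kcal/mol.

Where does the step lead? The path closes on a 16.5 kcal/mol reaction energy in electronic energy between the minima at the two ends of the path at ωB97M-V/def2-TZVP//B3LYP-D3(BJ)/def2-SVP in the gas phase. Beside it stands a 2.9 kcal/mol reaction energy in electronic energy between the minima at the two ends of the path at B3LYP-D3(BJ)/def2-SVP in the gas phase. Last comes an 18.4 kcal/mol reaction energy in electronic energy between the separate, relaxed molecules of the two sides at ωB97M-V/def2-TZVP//B3LYP-D3(BJ)/def2-SVP in the gas phase. The blind forecast of 16.0 kcal/mol for the reaction energy in electronic energy between the separate, relaxed molecules of the two sides at ωB97M-V/def2-TZVP//B3LYP-D3(BJ)/def2-SVP in the gas phase was 2.4 kcal/mol too low.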